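Look first at what sits on the reacting atoms. In `CC(C)/[CH:9]=[S+:5]/[O-:8]`, C9 bears an isopropyl group and one hydrogen, S5 is its double-bonded neighbour, and O8 hangs on S5 with the negative charge. In `Fc1ccc([C:3]#[CH:7])cc1`, C3 carries the fluorophenyl ring and C7 carries a lone hydrogen. Two bonds must form to close a five-membered ring, and the drawings leave open which carbon of the triple bond goes to C9. That is the fork, and it has to be settled before anything else can be asked. On the path named substituted carbon at carbon, C9-C3 and O8-C7 form, and the product is `CC(C)[C@@H:9]1[S:5][O:8][CH:7]=[C:3]1c1ccc(F)cc1`. On the path named substituted carbon at oxygen, C9-C7 and O8-C3 form, and the product is `CC(C)[C@@H:9]1[CH:7]=[C:3](c2ccc(F)cc2)[O:8][S:5]1`. On either path C9-S5 drops to a single bond and C3-C7 drops to a double bond.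

From the structures alone, which pairing should one expect? The forecaster reasoned that C9 would carry the largest orbital weight among the ends of the dipole. It reasoned that the aryl ring would push the orbital weight of the triple bond toward C7. The forecaster thought that joining C9 to C7 should pair the two large ends, and that O8 would close onto C3. It argued that the isopropyl group would meet a mere hydrogen on C7, while on the other path it would meet the ring-bearing carbon. The forecaster expected that the substituted carbon at oxygen path would have the lower barrier.

What follows is electronic energy at ωB97M-V/def2-TZVP on geometries from B3LYP-D3(BJ)/def2-SVP in the gas phase wherever nothing else is named, with each barrier counted from the separated molecules. The blind forecast that the substituted carbon at oxygen path would have the lower barrier does not hold: the barrier in electronic energy above the separated molecules at ωB97M-V/def2-TZVP//B3LYP-D3(BJ)/def2-SVP in the gas phase on the substituted carbon at carbon path, 21.7 kcal/mol, and that on the substituted carbon at oxygen path, 21.2 kcal/mol, are about the same.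

A sceptic then wants to see the saddle points themselves, and any talk of bond progress needs a definition. The bond orders are of Wiberg's kind, in the IAO basis, at B3LYP-D3(BJ)/def2-SVP. How far apart do the new partners still stand on the first path? The optimised structure has 2.37 Å for C9-C3 and 1.96 Å for O8-C7 at the transition state of the substituted carbon at carbon path. C9-C3 has covered 27% of the way to its product bond order. O8-C7 has covered 35% of the way to its product bond order.

The same two questions go to the rival. Its optimised structure has 2.02 Å for C9-C7 and 2.62 Å for O8-C3 at the transition state of the substituted carbon at oxygen path. C9-C7 has covered 44% of the way to its product bond order. O8-C3 has covered 17% of the way to its product bond order. Do the two new bonds of this path stand level? C9-C7 is further along than O8-C3 at the transition state of the substituted carbon at oxygen path. And where do the saddle points lie along their paths? The transition state is early in both paths.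

What remains to be known is the size of the gap between the barriers. The barrier in electronic energy above the separated molecules at ωB97M-V/def2-TZVP//B3LYP-D3(BJ)/def2-SVP in the gas phase of the substituted carbon at oxygen path and that of the substituted carbon at carbon path lie 0.5 kcal/mol apart, which counts as about the same. Can a winner be named from that? The substituted carbon at oxygen path and the substituted carbon at carbon path lie too close to name a winner.

What of the far end of each path, once the ring has closed? The reaction energy in electronic energy between the separate, relaxed molecules of the two sides at ωB97M-V/def2-TZVP//B3LYP-D3(BJ)/def2-SVP in the gas phase on the substituted carbon at oxygen path, -54.2 kcal/mol, is lower than that on the substituted carbon at carbon path, -52.1 kcal/mol. One check remains, on the level that supplied the geometries. The barrier in electronic energy above the separated molecules at B3LYP-D3(BJ)/def2-SVP in the gas phase on the substituted carbon at carbon path, 10.3 kcal/mol, and that on the substituted carbon at oxygen path, 9.3 kcal/mol, are about the same.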